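As drawn, the methoxy member is `c1cc([C:4]([CH:5]=[C:7]=[O:2])=[O:3])co1.CO[C:9]#[CH:6]>>CO[c:9]1[o:3][c:4](-c2ccoc2)[cH:5][c:7](=[O:2])[cH:6]1`. The methyl member differs from it in one group: `c1cc([C:4]([CH:5]=[C:7]=[O:2])=[O:3])co1.C[C:9]#[CH:6]>>C[c:9]1[o:3][c:4](-c2ccoc2)[cH:5][c:7](=[O:2])[cH:6]1`. Both start from the same ketene, `[O:2]=[C:7]=[CH:5][C:4](=[O:3])c1ccoc1`, where a furan ring sits on C4, the carbonyl carbon, and C5 links C4 to the ketene carbon C7. The varied group sits directly on C9, one of the two alkyne carbons and itself a reacting atom, and the other alkyne carbon, C6, carries only hydrogen. Two new bonds form, O3-C9 and C7-C6, and a ring closes through C4 and C5. The furan ring stays outside that ring in both products.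

The forecaster reasoned that positive charge would build on C9 during the attack of C6 on C7. It reasoned that a methoxy oxygen on C9 should stabilise that charge strongly and should make C6 strongly nucleophilic. The forecaster expected a methyl group to offer much less of this help. It concluded that the methoxy member would have the lower barrier and that the gap would reflect the donor strength of the two groups.

Barriers are counted from the separated molecules; unless something else is named they are given in electronic energy, in the gas phase, at ωB97M-V/def2-TZVP//B3LYP-D3(BJ)/def2-SVP. The blind forecast that the methoxy member would have the lower barrier holds: the barrier in electronic energy above the separated molecules at ωB97M-V/def2-TZVP//B3LYP-D3(BJ)/def2-SVP in the gas phase for the methyl member, 20.0 kcal/mol, is higher than that for the methoxy member, 10.1 kcal/mol. On the size of the gap, the blind forecast of 6.0 kcal/mol for the gap by which the methoxy member would lie below the other, both barriers taken in electronic energy above the separated molecules at ωB97M-V/def2-TZVP//B3LYP-D3(BJ)/def2-SVP in the gas phase, came out 3.9 kcal/mol too small. In the calculation, the barrier in electronic energy above the separated molecules at ωB97M-V/def2-TZVP//B3LYP-D3(BJ)/def2-SVP in the gas phase of the methoxy member lies 9.9 kcal/mol below that of the methyl member.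

Each transition state can now be taken bond by bond. The varied group stands on C9. The bond to start from is O3-C9. In the optimised structures, O3-C9 at the transition state of the methoxy member, 2.65 Å, is longer than that bond at the transition state of the methyl member, 2.33 Å. By bond order is meant the Wiberg bond order in the IAO basis, at B3LYP-D3(BJ)/def2-SVP. For the progress of this bond, the share of its change in bond order that O3-C9 has made at the transition state of the methyl member, 11%, is larger than that at the transition state of the methoxy member, 2%. The bond at the other alkyne carbon is C7-C6, at the end that carries hydrogen. For that distance, C7-C6 at the transition state of the methoxy member, 2.11 Å, is longer than that bond at the transition state of the methyl member, 1.99 Å. In its share of the change, the share of its change in bond order that C7-C6 has made at the transition state of the methoxy member, 28%, is smaller than that at the transition state of the methyl member, 36%. Within each member the two new bonds can be set side by side: at the transition state of the methoxy member, C7-C6 is further along than O3-C9, and C7-C6 is further along than O3-C9 at the transition state of the methyl member. Along the path as a whole, the transition state is early in both members.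

Where the step ends is a separate matter: the reaction energy in electronic energy between the separate, relaxed molecules of the two sides at ωB97M-V/def2-TZVP//B3LYP-D3(BJ)/def2-SVP in the gas phase for the methyl member, -57.9 kcal/mol, is higher than that for the methoxy member, -71.2 kcal/mol. A second pair of barriers stands beside these: the barrier in electronic energy above the separated molecules at B3LYP-D3(BJ)/def2-SVP in the gas phase for the methyl member, 12.1 kcal/mol, is higher than that for the methoxy member, 2.8 kcal/mol.

How does the O3-C9 distance at the transition state stand beside the barrier in this pair?

In this pair the lower barrier in electronic energy above the separated molecules at ωB97M-V/def2-TZVP//B3LYP-D3(BJ)/def2-SVP in the gas phase goes with the longer O3-C9 distance at the transition state.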